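Every bond stays in place on both sides of this step. Every atom keeps its neighbours too. Here is the molecule: `O=c1c2cnn(-c3ccc(F)cc3)c2ncn1[CH2:4][C:1]1([OH:6])[CH2:7][CH2:5][N:10]([c:2]2scc[n:9]2)[CH2:3][CH2:8]1`. I find the piperidine ring at C7-C5-N10-C3-C8-C1. C1 and N10 sit opposite each other in it. C1 carries the hydroxyl O6 and the methylene C4, which leads to the pyrimidinone. N10 carries the thiazole through C2. The step is a piperidine ring moving out of its chair. The chair is the one in which C4 on C1 is equatorial and O6 on C1 is axial. I take those ring atoms as my moving part. The energies and geometries come from OrbMol v2, which is a neural network potential.

The forecaster read the step as a flip of one end of the ring, with a fully substituted carbon at C1 and a nearly flat nitrogen at N10, and began from the usual cost for an unsubstituted saturated ring of this kind. The forecaster reasoned that the lone pair of N10 was delocalised into the thiazole, which left that end already part way to the crest and trimmed the torsional cost a little. Contact between the thiazole and the ring hydrogens at C5 and C3 seemed to change only mildly. At C1, the forecaster judged that the axial hydroxyl had gentle contacts to lose, while the large equatorial methylene C4 had to move toward a less comfortable position. A hydrogen bond from the hydroxyl to the pyrimidinone carbonyl seemed likely to survive in both forms and cancel, and a contact from the hydroxyl across the ring to N10 looked weak. The forecaster therefore settled on a barrier a little below normal and a twist-boat well uphill.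

Now I turn to the calculation. A chair lies at the start and a boat-like form at the end. The zero is the first minimum, with gas-phase electronic energy. I read a 7.4 kcal/mol barrier on this path. The path was followed from a single starting conformer. For the barrier the forecast stood at 9.8 kcal/mol, 2.4 kcal/mol too high. The end lies 5.2 kcal/mol above the start. The forecast of 5.0 kcal/mol for end minus start proved 0.2 kcal/mol too low. The path also carries a return barrier of 2.2 kcal/mol. The potential approximates ωB97M-V with def2-TZVPD. I watch the thiazole end of the ring. The total of the bond angles around N10 moves from about 350° through 360° at the saddle point to about 360°. The tilt about N10-C2, counted from flat, measures about 5° in the transition state. A chair with an axial group need not be the lower of the ring's two chairs. This is the first leg of a ring inversion; the way on to the other chair was not computed.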